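`C1CC1[c:3]1[n:7][n:10][cH:1][n:11][n:4]1.[CH:8]#[CH:6]`

A cyclopropyl group sits on C3 and a hydrogen on C1 of the six-membered ring in `C1CC1[c:3]1[n:7][n:10][cH:1][n:11][n:4]1.[CH:8]#[CH:6]>>C1CC1[C@@:3]12[N:7]=[N:10][C@@H:1]([N:11]=[N:4]1)[CH:8]=[CH:6]2`. The step drawn here, read from left to right, is a Diels-Alder reaction of an azine with an alkyne. The ring of the first reactant holds four nitrogen atoms and two carbon atoms. C3 and C1 stand opposite each other, with N7 and N4 as the neighbours of C3 and with N10 and N11 as the neighbours of C1. The second reactant is ethyne, whose carbons C8 and C6 each carry one hydrogen and share a triple bond. Two bonds form, C1-C8 and C3-C6, and each ring carbon gains a bond to one ethyne carbon. C8-C6 drops to a double bond. C1-N11, C1-N10, N4-C3 and N7-C3 each drop to a single bond. N11-N4 rises to a double bond, as does N10-N7. The product is bicyclic: C3 and C1 are its bridgeheads, linked by three bridges of two atoms each, namely N7 with N10, N4 with N11, and C6 with C8. Every barrier here is an electronic energy at B3LYP-D3(BJ)/def2-SVP; as its zero a barrier has the separated molecules; the structures are the gas-phase ones throughout, and a solvent model is laid on them in single-point calculations. This step's barrier is 14.9 kcal/mol in a conductor-like polarizable continuum model of acetonitrile and 16.4 kcal/mol in the SMD (solvation model based on density) continuum model of acetonitrile; that makes a shift of +1.5 kcal/mol. In the class as counted, 57 steps, the median shift of the barrier is +2.0 kcal/mol; eight of ten lie between +1.4 kcal/mol and +2.5 kcal/mol; this step, itself counted, lies within that span. Should a further step of the class come up, the class's rule gives that step's barrier in the SMD model of acetonitrile as the one in the conductor-like model of acetonitrile plus 2.0 kcal/mol, the margin being 0.6 kcal/mol, the span's greatest distance from the median; the margin is on the shift alone, not on how true either model is. Worked through for this step, 14.9 kcal/mol plus 2.0 kcal/mol equals 16.9 kcal/mol; computed in the SMD model of acetonitrile, the barrier is 16.4 kcal/mol; the two lie 0.5 kcal/mol apart, inside the margin; without the 2.0 kcal/mol of the rule the gap is 1.5 kcal/mol.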